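Reading `c1csc([C:1]#[N+:9][O-:8])c1.CO[CH:4]=[CH2:2]>>CO[C@H:4]1[C:1](c2cccs2)=[N:9][O:8][CH2:2]1`, the bonds to make are C1-C4 and O8-C2. C4-C2 drops to a single bond. C1-N9 is drawn triple on the left and double on the right, while O8 and N9 lose the formal charges they carry on the left. As drawn, from left to right, this step is a 1,3-dipolar cycloaddition of a nitrile oxide to an alkene. Partner A is `[O-:8][N+:9]#[C:1]c1cccs1`, which bears C1, O8 and N9, and partner B is `[CH2:2]=[CH:4]OC`, which bears C2 and C4.

Now the groups. C1 carries a thiophene ring, C4 carries a methoxy group, and C2 is a methylene end. C1 and O8 are the two ends of the chain through N9, and C4 and C2 are the two carbons of the double bond, so each end of one partner meets an end of the other. C1 pairs with the carbon bearing the methoxy group, and O8 pairs with the methylene end. The product is a five-membered ring holding both groups.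

Several things are open. Does anything sit between the two partners and the ring on the path? How much of each new bond exists at the top? Which partner hands over electrons, and what does it cost to bend each one into shape?

In the calculation, the path runs in one stage. The optimised saddle point has C1-C4 at 2.15 Å and O8-C2 at 2.26 Å at the transition state, with C1, N9, O8, C2 and C4 forming a ring of five atoms. The finished ring has C1-C4 at 1.52 Å at the product end of the path and O8-C2 at 1.44 Å.

How far has each bond come? For this question and the next, by bond order is meant the Wiberg bond order in the IAO basis, by charge the IAO charge, at B3LYP-D3(BJ)/def2-SVP. The saddle point carries a bond order of 0.33 for C1-C4 at the transition state and a bond order of 0.27 for O8-C2. C1-C4 has made 35% of its change in bond order, and O8-C2 has made 28% of its change in bond order. The two forming bonds have made 32% of their change in bond order on average, and the transition state is early. The pair shows a synchronicity of 0.90 at the transition state.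

Which partner gives electrons? Among the frontier orbitals, the gap from the HOMO of partner B to the LUMO of partner A at B3LYP-D3(BJ)/def2-SVP, 4.6 eV, is smaller than the gap from the HOMO of partner A to the LUMO of partner B at B3LYP-D3(BJ)/def2-SVP, 7.2 eV. Partner B has given up 0.09 e of charge at the transition state.

Now to the energy of the step: energies are given in electronic energy at ωB97M-V/def2-TZVP//B3LYP-D3(BJ)/def2-SVP in the gas phase and a barrier is counted from the complex of the two partners, unless something else is named. What does the bending cost? The electronic distortion energy of partner A at B3LYP-D3(BJ)/def2-SVP in the gas phase, 24.0 kcal/mol, is larger than that of partner B, 6.4 kcal/mol. Once bent, the two partners meet with an electronic interaction energy of -17.9 kcal/mol between the two distorted partners at the transition state at B3LYP-D3(BJ)/def2-SVP in the gas phase.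

How high is the climb? The calculation gives a barrier of 22.7 kcal/mol at ωB97M-V/def2-TZVP//B3LYP-D3(BJ)/def2-SVP in the gas phase, in electronic energy, above the complex of the two partners. The step closes with a reaction energy of -40.4 kcal/mol at ωB97M-V/def2-TZVP//B3LYP-D3(BJ)/def2-SVP in the gas phase, in electronic energy, between the minima at the two ends of the path.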